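How do the barriers of two reactions compare when they are traced from the electronic barrier to the free energy?

The first reaction is `CC[N:9]([OH:5])[CH2:3][C:10](C)=O>>C[C:10](=O)[OH:5].CC[N:9]=[CH2:3]`, and the second reaction is `N[C@@H:1](O)[O:6][CH:11]=O>>N[C:1](O)=[O:6].O=[CH2:11]`. Each is drawn with one molecule on the left and two molecules on the right, and the labels mark the atoms whose bonds change.

Start with the first reaction. What goes in is `CC[N:9]([OH:5])[CH2:3][C:10](C)=O`, a hydroxylamine that is also a ketone. N9 carries three groups: an ethyl group, a hydroxyl group whose oxygen is O5, and a methylene group, C3. That methylene carbon is bonded to C10, the carbonyl carbon of the ketone, and C10 also bears a methyl group. O5 and C10 have no bond between them in the reactant: N9 and C3 lie between them along the chain. Four bonds change in the same step. C10-O5 forms and joins the hydroxyl oxygen to the carbonyl carbon. C3-C10 breaks, and the carbonyl carbon parts from the methylene carbon. N9-O5 breaks, and the hydroxyl oxygen parts from nitrogen. C3-N9 rises to a double bond. The reacting atoms C3, N9, O5 and C10 form a ring of four atoms at the transition state, and across that ring O5 moves from N9 to C10. O5 keeps its hydrogen, and C10 keeps its methyl group and its carbonyl oxygen. At the end there stand two molecules that were absent at the start. One is `C[C:10](=O)[OH:5]`, acetic acid, whose C10 now holds the carbonyl oxygen and the hydroxyl oxygen O5. The other is `[CH2:3]=[N:9]CC`, an imine in which N9 keeps the ethyl group and carries a double bond to C3, now a methylene end. Counting the bonds to hydrogen off the drawing gives eleven in the reactant: five on the ethyl group, two on C3, three on the methyl group and one on O5. All eleven are still there in the two products, and every hydrogen keeps its partner.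

Each barrier is counted from the minimum at the reactant end of the path; all stand at ωB97M-V/def2-TZVP on geometries from B3LYP-D3(BJ)/def2-SVP in the gas phase. A frequency calculation at B3LYP-D3(BJ)/def2-SVP gives the zero-point and thermal terms; the temperature is 298.15 K. The first reaction's barrier in kcal/mol: electronic energy 54.6; with zero-point energy 52.5; enthalpy 52.3; free energy (harmonic, 1 atm) 53.2; free energy (low modes after Grimme, 1 M) 53.0.

The second reaction starts from `N[C@@H:1](O)[O:6][CH:11]=O`, a formate ester. C11 is the formyl carbon: it bears one hydrogen, a carbonyl oxygen and the ester oxygen O6. O6 links C11 to C1, and C1 is a stereocentre with four different substituents: an amino group, a hydroxyl group, O6 and the hydrogen H1. H1 and C11 have no bond between them in the reactant: C1 and O6 lie between them. Again four bonds change in the same step. C11-H1 forms and gives the formyl carbon a second hydrogen. C1-H1 breaks, and the stereocentre parts from its hydrogen. C11-O6 breaks, and the ester link is gone. C1-O6 rises to a double bond. The reacting atoms C1, H1, C11 and O6 form a ring of four atoms at the transition state, and across that ring H1 moves from C1 to C11. The amino and hydroxyl groups on C1 stay where they are drawn. Two new molecules stand at the end. One is `N[C:1](=[O:6])O`, carbamic acid, in which C1 bears the amino group, the hydroxyl group and the doubly bonded O6, and is a stereocentre no longer. The other is `[CH2:11]=O`, formaldehyde, in which C11 holds its carbonyl oxygen and two hydrogens, one of them the former H1. The drawing shows five bonds to hydrogen in the reactant: two on the amino group, one on the hydroxyl group, one on C11 and H1 on C1. The two products also hold five, with the former H1 now on C11.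

For the second reaction, in kcal/mol: 54.7 in electronic energy, 51.4 with zero-point energy, 51.0 as an enthalpy, 51.9 as a free energy (harmonic, 1 atm), 51.8 as a free energy (low modes after Grimme, 1 M).

Read side by side off the drawings, one or more of the bonds that form or break in the second reaction end at a hydrogen atom, in the first reaction none does; both start from one molecule and end as more than one; the two are paired because their electronic barriers lie within 5.0 kcal/mol, their heavy atoms within three, they share no molecule and are not of one class.

The two drawings share a plan. Each reactant holds a carbonyl carbon that parts from its old neighbour and takes up a new atom, each new partner arrives from elsewhere in the same molecule, and each reaction ends with a fresh double bond in one of the products. Each also yields an acid. The atoms that move differ: in the hydroxylamine ketone an oxygen moves and carries its hydrogen along, and in the formate ester a hydrogen atom moves. The bonds differ too. The ketone gives up a carbon-carbon bond and a nitrogen-oxygen bond and gains a carbon-oxygen bond; the ester gives up a carbon-hydrogen bond and a carbon-oxygen bond and gains a carbon-hydrogen bond. The fresh double bond joins carbon to nitrogen in the imine and carbon to oxygen in carbamic acid. The atoms on hand differ as well: five carbons, one nitrogen and two oxygens in the ketone, two carbons, one nitrogen and three oxygens in the ester, and a stereocentre stands in the ester alone.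

Moving the standard state from 1 atm to 1 M leaves both free-energy barriers as they are: in each reaction one species goes in and one saddle point comes out. Apart from the standard state, the last step moves the first reaction's barrier by about -0.1 and the second's by about 0.0 kcal/mol: the low modes' treatment after Grimme.

The two barriers, within 1.0 kcal/mol of each other in electronic energy, lie 1.2 kcal/mol apart in free energy (low modes after Grimme, 1 M), the first reaction's the higher. Zero-point energy changes the first reaction's barrier less the second's by +1.2, the step to enthalpy by +0.2, the step to free energy by 0.0 and the last step by -0.1 kcal/mol: +1.3 kcal/mol in all, from -0.1 kcal/mol in electronic energy to +1.2 kcal/mol in free energy (low modes after Grimme, 1 M); a plus raises the first reaction's barrier against the second's. Of the four steps zero-point energy moves the gap most; among pairs of this kind (a hydrogen at the changing bonds in one reaction alone; both from one molecule to more than one) drawn as this one is, computed alike, in which one step leads at all, it is that step in 81 of every 100. Adding zero-point energy moves the second reaction's barrier by -3.3 and the first reaction's by -2.1 kcal/mol: the second reaction's step is the lower by 1.2 kcal/mol.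

C1-H1, which breaks, sits on the stereocentre of the formate ester, the carbon that also holds the amino group, the hydroxyl group and O6. In the calculation, above 2,500 cm-1 the first reaction has eleven modes in the reactant and eleven at the saddle point, the second five and four; in both the first count equals the number of bonds to hydrogen atoms; the second reaction has one such mode fewer at its saddle point and one bond to hydrogen that breaks, C1-H1; the first reaction has none fewer and none that breaks. Taking the stretches of the bonds to hydrogen apart from everything else, the modes above 2,500 cm-1 move the first reaction's barrier by +0.5 and the second's by -4.2 kcal/mol: the second reaction's part is the lower by 4.7 kcal/mol; all other modes together move the first's by -2.6 and the second's by +0.9 kcal/mol. For the hydroxylamine ketone and the formate ester as drawn, as in 82 of 100 pairs of this kind, the reaction with a hydrogen among the atoms whose bonds form or break has the lower zero-point step; this share is counted over all pairs of the kind, and asks only which zero-point step is the lower. The modes above 2,500 cm-1 are the stretches of the bonds to hydrogen; in the second reaction the hydrogen whose bond breaks has no such stretch at the saddle point, and that stretch's zero-point energy comes off the barrier; the modes above 2,500 cm-1 put 4.7 kcal/mol between the two zero-point steps, and all other modes together take back 3.5 kcal/mol of it.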